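The moving part in each drawing is a single bond between two aromatic rings. The step, each time, is a rotation around the bond linking two aromatic rings, by way of the flat form. I start from the drawings. Here is `Cn1c2[c:8]([cH:5]c[nH]c2=O)[c:2](-[c:6]2[cH:10]c(S(C)(=O)=O)cc[c:4]2[NH:1]CC2CC2)[cH:9]1`, molecule A. Here is `c1(cc(c(Cl)cc1)Cl)C(=O)[NH:16][c:18]1[c:15]([cH:19]ccc1)-[c:17]1[cH:20]cnc2[n:14]1[n:13]cc2C(=O)NCc1ccc(F)cc1`, molecule B. I check the ends of each axis. One end sits in a benzene ring, and the other sits in a fused pair of rings. That much is alike. The source of the geometries and energies is OrbMol v2, a neural network potential. Now I look for what differs at the axis. In molecule A the fused pair is a pyrrole joined to a pyridone, and C2 is a pyrrole carbon. In molecule B the fused pair is a pyrazole joined to a pyrimidine, and C17 is a pyrimidine carbon. The nitrogen on the benzene ring differs too. In molecule A it is an amine with a cyclopropylmethyl group. In molecule B it is an amide nitrogen with a dichlorobenzoyl group. Farther out, molecule A has a methylsulfonyl group, and molecule B has a fluorobenzyl amide. These molecules differ in more than the groups beside the axis.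

I take molecule A first. Around C6-C2 of molecule A, C4 bears a nitrogen substituent, C10 bears a hydrogen, C8 belongs to a fused ring and C9 bears a hydrogen. Going through the plane brings C4 of molecule A past C9 and C10 past C8. The twist about C6-C2 of molecule A is about 50° at the start, 11° at the saddle point and about 50° at the end. The torsion angle C4-C6-C2-C8 of molecule A is 167° at the saddle. I find H1 on the amine nitrogen and H9 on C9. Where C4 of molecule A passes C9, the nearest approach is H1···H9 at 1.80 Å. On the other edge, H10 sits on C10 and H5 on a pyridone carbon. Where C10 of molecule A passes C8, the nearest approach is H10···H5 at 1.82 Å. I check the axis and an angle beside it. At the start C6-C2 of molecule A is 1.47 Å, at the transition state 1.48 Å, at the end 1.48 Å. The angle C10-C6-C2 of molecule A keeps the value 119° from start to end. Now I turn to the energies. The scale is gas-phase electronic energy, from the starting form. I read a saddle point 8.8 kcal/mol above the start for molecule A. A single starting conformer stands behind each barrier. The end of molecule A lies at 0.2 kcal/mol against the start, which counts as level. The potential imitates ωB97M-V with def2-TZVPD.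

I move on to molecule B. Around C15-C17 of molecule B, N14 belongs to a fused ring, C20 bears a hydrogen, C18 bears a nitrogen substituent and C19 bears a hydrogen. In the flat form of molecule B C18 lines up with C20, and C19 with N14. At the start the twist of one ring against the other of molecule B is about 65°, at the saddle point 4°, at the end about 55°. At the saddle point the torsion C18-C15-C17-N14 of molecule B comes to 175°. I find N16 on the benzene ring and H20 on C20. On the edge where C18 of molecule B faces C20, the closest contact at the saddle point is N16···H20 at 2.13 Å. On the other edge, H19 sits on C19, and N13 is bonded to N14. At the saddle point, where C19 of molecule B meets N14, H19···N13 is down to 1.99 Å. I check the geometry at the axis. C15-C17 of molecule B is 1.48 Å at the start, 1.50 Å in the transition state and 1.48 Å at the end. The angle C18-C15-C17 of molecule B is 120° at the start, 124° in the transition state and 121° at the end. The calculation yields a barrier of 15.1 kcal/mol for molecule B. It also gives a barrier of 10.8 kcal/mol for the way back of molecule B. Counted from the start, the final form of molecule B is 4.3 kcal/mol higher. Each molecule has a single computed transition state here, and more may exist. I set the two molecules side by side. From molecule A to molecule B the barrier goes up by 6.3 kcal/mol.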